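Structures first: `C/[CH:1]=[N+:9](/C)[O-:2].CC[CH:6]=[C:8](C)C>>CC[C@H:6]1[O:2][N:9](C)[C@H:1](C)[C:8]1(C)C`. C1 carries a methyl and N9 another methyl, with O2 as the oxide end on N9. C6 carries an ethyl, and C8 carries two methyls. As drawn, from left to right, this step is a 1,3-dipolar cycloaddition of a nitrone to an alkene.

Two bonds form, C1-C8 and O2-C6, while C1-N9 and C8-C6 each drop to a single bond. The product is a five-membered ring of C1, C8, C6, O2 and N9.

The forecaster reasoned that the two methyls on C8 would make the new C1-C8 bond costly to reach. The forecaster expected two pi bonds going over to two sigma bonds to release energy. It argued that the stabilized nitrone and the methyl groups on the new ring should take part of that release back.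

Now to the energies: what follows is electronic energy at ωB97M-V/def2-TZVP on geometries from B3LYP-D3(BJ)/def2-SVP in the gas phase, with each barrier counted from the separated molecules, wherever nothing else is named. The saddle point stands at a barrier of 22.2 kcal/mol above the separated molecules, in electronic energy at ωB97M-V/def2-TZVP//B3LYP-D3(BJ)/def2-SVP in the gas phase. The blind forecast of 15.0 kcal/mol for the barrier in electronic energy above the separated molecules at ωB97M-V/def2-TZVP//B3LYP-D3(BJ)/def2-SVP in the gas phase proved 7.2 kcal/mol too low.

Same saddle point, other kinds of energy. Vibration enters with a barrier of 24.1 kcal/mol above the separated molecules, in electronic energy with zero-point energy at ωB97M-V/def2-TZVP//B3LYP-D3(BJ)/def2-SVP in the gas phase. The enthalpy of activation is the enthalpy of the saddle point minus that of the separated molecules, so it carries vibrational and thermal terms on top of the electronic energy. Next comes a barrier of 23.1 kcal/mol above the separated molecules, in enthalpy at ωB97M-V/def2-TZVP//B3LYP-D3(BJ)/def2-SVP in the gas phase. Free energy enters with a barrier of 38.6 kcal/mol above the separated molecules, in free energy (harmonic, 1 atm) at ωB97M-V/def2-TZVP//B3LYP-D3(BJ)/def2-SVP in the gas phase. The low-mode treatment gives a barrier of 38.4 kcal/mol above the separated molecules, in free energy (low modes after Grimme, 1 atm) at ωB97M-V/def2-TZVP//B3LYP-D3(BJ)/def2-SVP in the gas phase. The other standard state gives a barrier of 36.7 kcal/mol above the separated molecules, in free energy (harmonic, 1 M) at ωB97M-V/def2-TZVP//B3LYP-D3(BJ)/def2-SVP in the gas phase. With both treatments in place, the saddle point stands at a barrier of 36.5 kcal/mol above the separated molecules, in free energy (low modes after Grimme, 1 M) at ωB97M-V/def2-TZVP//B3LYP-D3(BJ)/def2-SVP in the gas phase.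

Back to bare electronic energy for the methods. Level after level on the same structures (the saddle point and the minima on both sides, from B3LYP-D3(BJ)/def2-SVP), the barrier in electronic energy above the separated molecules in the gas phase reads 15.8 kcal/mol at B3LYP-D3(BJ)/def2-SVP, 27.2 kcal/mol at B3LYP/6-31G(d), 17.5 kcal/mol at M06-2X/6-31G(d), 23.2 kcal/mol at M06-2X/def2-TZVP and 22.2 kcal/mol at ωB97M-V/def2-TZVP. One by one, going from B3LYP-D3(BJ)/def2-SVP to B3LYP/6-31G(d)//B3LYP-D3(BJ)/def2-SVP, in electronic energy in the gas phase, raises the barrier, counted from the separated molecules, by 11.4 kcal/mol. Next, going from B3LYP-D3(BJ)/def2-SVP to M06-2X/6-31G(d)//B3LYP-D3(BJ)/def2-SVP, in electronic energy in the gas phase, raises the barrier, counted from the separated molecules, by 1.7 kcal/mol. Then going from B3LYP-D3(BJ)/def2-SVP to M06-2X/def2-TZVP//B3LYP-D3(BJ)/def2-SVP, in electronic energy in the gas phase, raises the barrier, counted from the separated molecules, by 7.4 kcal/mol.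

Continuum solvent comes last, in four settings. At B3LYP-D3(BJ)/def2-SVP, in electronic energy, a conductor-like polarizable continuum model of acetonitrile in place of the gas phase raises the barrier, counted from the separated molecules, by 3.3 kcal/mol. Likewise, at B3LYP-D3(BJ)/def2-SVP, in electronic energy, the SMD (solvation model based on density) continuum model of acetonitrile in place of the gas phase raises the barrier, counted from the separated molecules, by 3.6 kcal/mol. For the other solvent, at B3LYP-D3(BJ)/def2-SVP, in electronic energy, a conductor-like polarizable continuum model of toluene in place of the gas phase raises the barrier, counted from the separated molecules, by 1.8 kcal/mol. Finally, at B3LYP-D3(BJ)/def2-SVP, in electronic energy, the SMD (solvation model based on density) continuum model of toluene in place of the gas phase raises the barrier, counted from the separated molecules, by 2.9 kcal/mol.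

Now where the step leads. The path closes with a -26.8 kcal/mol reaction energy between the minima at the two ends of the path, in electronic energy at ωB97M-V/def2-TZVP//B3LYP-D3(BJ)/def2-SVP in the gas phase. The same minima carry a -19.9 kcal/mol reaction energy between the minima at the two ends of the path, in electronic energy at B3LYP-D3(BJ)/def2-SVP in the gas phase. The two sides come to a -32.9 kcal/mol reaction energy between the separate, relaxed molecules of the two sides, in electronic energy at ωB97M-V/def2-TZVP//B3LYP-D3(BJ)/def2-SVP in the gas phase. The blind forecast of -20.0 kcal/mol for the reaction energy in electronic energy between the separate, relaxed molecules of the two sides at ωB97M-V/def2-TZVP//B3LYP-D3(BJ)/def2-SVP in the gas phase proved 12.9 kcal/mol too high.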